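Bonds first, on the step from a ruthenium hydride and a ketone to an alcohol: `c1ccc([C:3](Cc2cccnc2)=[O:2])cc1.[RuH:5]<-1<-2<-3<-4<-56(<-[NH2:1]CC[N]6S(=O)(=O)c6ccc(C)cc6)<-[cH]6[c]5(C(C)C)[cH]4[cH]1[c]3([cH]26)C>>c1ccc([C@@H:3](Cc2cccnc2)[OH:2])cc1.[Ru:5]<-1<-2<-3<-4<-56([N](S(=O)(=O)c7ccc(C)cc7)CC[NH:1]6)<-[c]6(C(C)C)[cH]1[cH]2[c]5(C)[cH]4[cH]36`. As drawn, C3-H5 and O2-H1 form, and Ru5-H5 and N1-H1 break. A neural network potential named OrbMol v2 yielded the energies and geometries. Now the metal. An arrow in the drawing shows a ligand atom that lends electrons to the metal, and arrows from neighbouring carbons stand together for one side-on hold. In the starting complex Ru5 carries cymene and a tosylated ethylenediamine. H5 sits on Ru5, H1 sits on N1, and O2 is the ketone oxygen on C3. C3 also carries an aromatic ring and, through a methylene, a second aromatic ring with a nitrogen in it. The drawn alcohol has a single configuration at C3, and Ru5 keeps its ring ligand and both nitrogens. The drawing shows a transfer of two hydrogens, one from ruthenium and one from nitrogen, to a carbonyl group. The drawing leaves some things open. Do the partners stay in one complex through the step, or do they part? At the start and at the end the two molecules form one complex. Which way round does the ketone meet the metal complex? In the arrangement computed, the aromatic ring on C3 faces the ring ligand of Ru5. Do the hydrogens go in one stretch, or does an intermediate interrupt the path? The path runs through to the alcohol, and it is less sure that no ion pair, with the hydride alone moved, lies on the way behind a saddle point of its own. Now the geometry. No bond lengths are given for the start and the end, as too few were checked. C3-H5 is 1.24 Å at the top of the barrier, and O2-H1 is 1.48 Å at the top of the barrier. At the top of the barrier Ru5-H5 measures 2.03 Å, and at the top of the barrier N1-H1 is 1.10 Å. O2-C3 comes to 1.31 Å at the top of the barrier, and Ru5-N1 is 2.12 Å at the top of the barrier. The angle Ru5-H5-C3 is 146° at the top of the barrier, and at the top of the barrier the angle N1-H1-O2 comes to 166°. The hydride still bridges metal and carbon at the saddle point, nearer to carbon, while the proton is on the move. Now the energies. OrbMol v2 was fitted to ωB97M-V/def2-TZVPD, and a small network taught at this level on similar steps corrected its electronic energies. Zero-point energy is left out of the electronic energies, while a hydrogen moves in this step. Barriers count from the starting form, in gas-phase electronic energy. The step has an activation barrier of 15.3 kcal/mol. Just one starting arrangement and conformer of the partners was followed. The end lies 1.6 kcal/mol above the start.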